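`CO[C:4]1=[CH:5][C@H:9](c2ccccc2)[S:7](=O)(=O)[CH2:2]1>>CO[C:4](/[CH:5]=[CH:9]/c1ccccc1)=[CH2:2].O=[S:7]=O`

`O=C[C:4]1=[CH:5][C@@H:9](c2ccccc2)[S:7](=O)(=O)[CH2:2]1>>O=C[C:4](/[CH:5]=[CH:9]/c1ccccc1)=[CH2:2].O=[S:7]=O`

The two reactions drawn here belong to one class: read from left to right, each is a cheletropic loss of sulfur dioxide from a 3-sulfolene to a diene.

The methoxy member and the formyl member share one five-membered ring, built from C2, C4, C5, C9 and S7. S7 carries two doubly bonded oxygen atoms and is joined to the methylene carbon C2 and to C9. C9 is a stereocentre bearing a hydrogen atom and a phenyl group, C5 carries one hydrogen atom, and the only carbon-carbon double bond of the ring joins C4 to C5. In each reaction, C9-S7 and C2-S7 break, and S7 leaves the ring with its two oxygen atoms. C9-C5 rises to a double bond, C4-C2 rises to a double bond, and C5-C4 drops to a single bond. The one group that is changed stands on C4. In the methoxy member, C4 bears an oxygen atom that carries a methyl group; in the formyl member, C4 bears a carbon atom that is doubly bonded to oxygen and carries a hydrogen atom. C4 holds neither of the breaking bonds, but it stands directly next to C2, which loses its bond to S7, and both of its ring bonds change order. Each reaction gives sulfur dioxide and an open-chain diene, with C2 as its terminal methylene carbon, the changed group on C4 and the phenyl group on C9; the C9-C5 double bond is drawn trans.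

One set of geometries, from the gas phase, serves both media; two barriers that lie 1.0 kcal/mol or less apart count as too close to call; every barrier below is an electronic energy at B3LYP-D3(BJ)/def2-SVP; the two barriers have one kind of zero: the reactant at its lowest located minimum. The methoxy member's barrier stands at 17.0 kcal/mol and the formyl member's at 15.7 kcal/mol in the gas phase: the two lie 1.3 kcal/mol apart, and the formyl member has the lower barrier. In a conductor-like polarizable continuum model of toluene one finds a barrier of 16.7 kcal/mol for the methoxy member and of 16.3 kcal/mol for the formyl member; with 0.4 kcal/mol between the two, the barriers are too close to call. The change from the gas phase to the conductor-like model of toluene moves the methoxy member's barrier by -0.3 kcal/mol and the formyl member's by +0.6 kcal/mol; the gap between the two, counted as the formyl member's barrier less the methoxy member's, changes from -1.3 kcal/mol to -0.4 kcal/mol, by 0.9 kcal/mol. For the 397 pairs counted in this class, which 293 reactions make up, the median size of a barrier's move is 0.6 kcal/mol, that of a gap's move 0.4 kcal/mol; 0.8 kcal/mol or less holds for eight of ten gaps; where the gap is called in the gas phase, in 225 pairs, the order holds in the conductor-like model of toluene in 197, turns in none and is too close to call in 28; this pair is among those counted. Where a further pair of the class comes in, the gap in the conductor-like model of toluene is usually found within 0.8 kcal/mol of the gap in the gas phase; the barriers themselves move somewhat further: 0.6 kcal/mol in the median against 0.4 kcal/mol, less than twice as far; none of these numbers says how accurate the continuum model is. Worked on this pair: a move of 0.9 kcal/mol, beyond the 0.8 kcal/mol that eight of ten keep; the formyl member has the lower barrier in the gas phase; in the conductor-like model of toluene the two are too close to call.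

How often such an estimate holds was counted on some computed cases of the class; for further cases it may hold less often.

Outside that comparison, on the same geometries, the more reliable ωB97M-V/def2-TZVP gives gas-phase barriers of 29.9 kcal/mol for the methoxy member and 29.9 kcal/mol for the formyl member. By those values the two barriers are too close to rank.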